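Look at what sits on the reacting atoms in `C[S:9]c1c(F)c(F)c(F)c(F)c1F.C[C:7](=[O:5])[O:1][OH:3]>>C[S@@:9](c1c(F)c(F)c(F)c(F)c1F)=[O:3].C[C:7]([OH:5])=[O:1]`. S9 holds a methyl group on one side and a benzene ring on the other, and nothing else is attached to it as drawn. That ring carries five fluorine atoms, one on every carbon except the carbon bonded to S9, so both ring positions next to that carbon bear a fluorine. The other partner is peracetic acid. Its C7 carries a methyl group, a double bond to O5 and a single bond to O1. O1 is joined to O3, and O3 carries H3, so the two oxygens of the peroxide link stand side by side with the hydrogen at the outer end.

Now the product side. In `C[S@:9](=[O:3])c1c(F)c(F)c(F)c(F)c1F`, the sulfoxide, O3 sits on S9, which therefore holds three groups: the methyl group, the ring and the oxygen. In `C[C:7](=[O:1])[OH:5]`, acetic acid, the former H3 sits on O5, and O1 is the doubly bonded oxygen.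

The changes can be read straight from that comparison. S9 has taken on an oxygen, so S9-O3 forms. O3 has parted from O1, so O3-O1 breaks. O3 has also parted from its hydrogen, so O3-H3 breaks and H3-O5 forms. That makes two bonds formed and two broken. The carbon of the acid then has to rearrange its own bonds: O1-C7 rises to a double bond, and C7-O5 drops to a single bond. No bond to the ring, to a fluorine or to either methyl group changes. Both sides hold the same atoms, so nothing leaves or joins along the way. In one step, an oxygen passes to sulfur and a hydrogen passes across the acid.

Each number in a solvent rests on single points at the gas-phase geometries, in electronic energy at B3LYP-D3(BJ)/def2-SVP, and is set against the gas phase; the barrier is counted from the complex of the two partners; up to 0.5 kcal/mol counts as about the same. The calculation gives this step a barrier of 21.1 kcal/mol in the gas phase. In acetonitrile the conductor-like model lowers the barrier by 6.0 kcal/mol and SMD lowers it by 3.7 kcal/mol. In toluene the conductor-like model lowers the barrier by 3.2 kcal/mol and SMD lowers it by 1.7 kcal/mol. Acetonitrile leaves the barrier 2.8 kcal/mol below where toluene leaves it, both in the conductor-like model. By charge is meant the IAO charge. The named atoms are the sulfur S9 and, from the peroxy acid, C7, O1, O3, O5 and H3, and the bonds that change at them are S9-O3, H3-O5, O3-H3, O3-O1, O1-C7 and C7-O5. At the transition state the named atoms bear 0.80 e more charge, signs aside, than at the reactant end of the path. In every 100 steps computed alike whose named atoms bear over 0.10 e more charge, signs aside, at the transition state, acetonitrile in the conductor-like model lowers the barrier in 64, raises it in 16 and leaves it about the same in 20: this step belongs to the 64 with the lower barrier; in SMD acetonitrile lowers this step's barrier.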